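How high is the barrier of the step `COC/[C:9](C)=[S+:4]/[O-:3].c1coc([C:2]#[CH:8])n1>>COC[C@:9]1(C)[S:4][O:3][CH:8]=[C:2]1c1ncco1`, and which number does the word barrier stand for?

In the reactants, C9 carries a methyl group and a methoxymethyl group and is double-bonded to S4, and S4 bears O3. C2 carries the oxazole ring and is triple-bonded to C8, the terminal carbon with its one hydrogen. In the product C9-C2 forms and O3-C8 forms, and a ring of five atoms closes through C9, S4, O3, C8 and C2. C9-S4 drops to a single bond, and C2-C8 is drawn as a double bond in the product. The step drawn here, read from left to right, is a 1,3-dipolar cycloaddition of a sulfine (a thiocarbonyl oxide) to an alkyne.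

The forecaster reasoned that the alkyne should be a sluggish partner because its pi system is stiffer than that of an alkene. The sulfine was thought to be a stabilized dipole that would have to give up its delocalization. The forecaster expected the two groups on C9 to raise the barrier somewhat. The forecaster judged that exchanging a carbon-sulfur pi bond and one alkyne pi bond for two sigma bonds should clearly release energy. It expected the conjugation of the new double bond with the oxazole ring to help. It expected the weak sulfur-oxygen link in the new ring to temper the gain.

Numbers come next, and they need a convention. Unless something else is named, an energy here is an electronic energy at ωB97M-V/def2-TZVP on geometries from B3LYP-D3(BJ)/def2-SVP in the gas phase, and a barrier is counted from the separated molecules. The calculation gives a barrier in electronic energy above the separated molecules at ωB97M-V/def2-TZVP//B3LYP-D3(BJ)/def2-SVP in the gas phase that comes to 19.2 kcal/mol. The blind forecast of 22.0 kcal/mol for the barrier in electronic energy above the separated molecules at ωB97M-V/def2-TZVP//B3LYP-D3(BJ)/def2-SVP in the gas phase was 2.8 kcal/mol too high.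

Each further kind of energy starts from that electronic value. Next in line stands a barrier in electronic energy with zero-point energy above the separated molecules at ωB97M-V/def2-TZVP//B3LYP-D3(BJ)/def2-SVP in the gas phase that comes to 20.3 kcal/mol. The enthalpy of activation is the heat content of the saddle point minus that of the reactants, which takes in the electronic energy, the zero-point energy, the thermal energy and the pressure-volume term. That quantity appears as a barrier in enthalpy above the separated molecules at ωB97M-V/def2-TZVP//B3LYP-D3(BJ)/def2-SVP in the gas phase that comes to 19.6 kcal/mol. The step to free energy yields a barrier in free energy (harmonic, 1 atm) above the separated molecules at ωB97M-V/def2-TZVP//B3LYP-D3(BJ)/def2-SVP in the gas phase that comes to 34.1 kcal/mol. The treatment of the low modes brings us to a barrier in free energy (low modes after Grimme, 1 atm) above the separated molecules at ωB97M-V/def2-TZVP//B3LYP-D3(BJ)/def2-SVP in the gas phase that comes to 34.6 kcal/mol. A change of standard state leads to a barrier in free energy (harmonic, 1 M) above the separated molecules at ωB97M-V/def2-TZVP//B3LYP-D3(BJ)/def2-SVP in the gas phase that comes to 32.2 kcal/mol. The same change, with the low modes treated as before, leads to a barrier in free energy (low modes after Grimme, 1 M) above the separated molecules at ωB97M-V/def2-TZVP//B3LYP-D3(BJ)/def2-SVP in the gas phase that comes to 32.7 kcal/mol.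

Where else can the count begin? The calculation also has a barrier in electronic energy above the complex of the two partners at ωB97M-V/def2-TZVP//B3LYP-D3(BJ)/def2-SVP in the gas phase that comes to 25.7 kcal/mol. Its counterpart for the low-mode treatment is a barrier in free energy (low modes after Grimme, 1 atm) above the complex of the two partners at ωB97M-V/def2-TZVP//B3LYP-D3(BJ)/def2-SVP in the gas phase that comes to 27.9 kcal/mol.

What remains is where the step leads. The step delivers a reaction energy of -57.0 kcal/mol in electronic energy between the separate, relaxed molecules of the two sides at ωB97M-V/def2-TZVP//B3LYP-D3(BJ)/def2-SVP in the gas phase. The blind forecast of -29.0 kcal/mol for the reaction energy in electronic energy between the separate, relaxed molecules of the two sides at ωB97M-V/def2-TZVP//B3LYP-D3(BJ)/def2-SVP in the gas phase was 28.0 kcal/mol too high. The path shows a reaction energy of -48.1 kcal/mol in electronic energy between the minima at the two ends of the path at ωB97M-V/def2-TZVP//B3LYP-D3(BJ)/def2-SVP in the gas phase. The path also carries a reaction energy of -56.5 kcal/mol in electronic energy between the minima at the two ends of the path at B3LYP-D3(BJ)/def2-SVP in the gas phase.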